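`N#Cc1cccc([C:6]2=[CH:7][CH2:3][CH2:9]2)c1>>N#Cc1cccc([C:6]([CH:7]=[CH2:3])=[CH2:9])c1`

`CC(C)C[C:6]1=[CH:7][CH2:3][CH2:9]1>>CC(C)C[C:6]([CH:7]=[CH2:3])=[CH2:9]`

The two reactions drawn here belong to one class: read from left to right, each is an electrocyclic ring opening of a cyclobutene.

Both the 3-cyanophenyl member and the isobutyl member contain a cyclobutene ring of four carbon atoms. In that ring, C6 and C7 share the double bond, C7 carries one hydrogen, and C3 and C9 are methylene carbons, with C3 bonded to C7 and C9 bonded to C6. In both reactions, one bond breaks, C3-C9, and no bond forms between atoms that were unconnected. C3-C7 rises to a double bond, C6-C9 rises to a double bond, and C7-C6 drops to a single bond. The members differ in one group, the one on C6. In the 3-cyanophenyl member, C6 bears a benzene ring, attached through one ring carbon, with the cyano group meta to that attachment. In the isobutyl member, C6 bears a methylene carbon bonded to a carbon with two methyl groups. C6 is an atom whose two ring bonds change order; it is bonded directly to C9, an end of the breaking bond, and is itself neither end of that bond. Each product is an open-chain diene with the carbon sequence C3, C7, C6, C9, methylene ends at C3 and C9, and the member's group on the inner carbon C6.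

No structure is optimised anew for the other kind of energy: geometries and harmonic frequencies are those of B3LYP-D3(BJ)/def2-SVP; the two barriers have the same kind of zero: the reactant at its lowest located minimum; at 1.0 kcal/mol or less a gap counts as too close to call; every barrier below is computed at B3LYP-D3(BJ)/def2-SVP in the gas phase; the free energies are for 298.15 K, each molecule taken as an ideal gas at 1 atm.

In electronic energy the barrier is 35.4 kcal/mol for the 3-cyanophenyl member and 36.6 kcal/mol for the isobutyl member; between the two lies a gap of 1.2 kcal/mol, the 3-cyanophenyl member being the lower.

The 3-cyanophenyl member comes to a barrier of 33.8 kcal/mol in free energy, the isobutyl member to one of 34.2 kcal/mol: the two lie 0.4 kcal/mol apart, too close to call.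

With the change of the kind of energy the 3-cyanophenyl member's barrier moves by -1.6 kcal/mol and the isobutyl member's by -2.4 kcal/mol; the gap, the isobutyl member's barrier less the 3-cyanophenyl member's, goes from +1.2 kcal/mol to +0.4 kcal/mol: a move of 0.8 kcal/mol.

Across 177 counted pairs of 120 reactions in this class, the median size of a barrier's move is 1.7 kcal/mol, that of a gap's move 0.4 kcal/mol; 0.7 kcal/mol or less is the move of eight gaps in ten; counted over the 110 pairs whose gap is called in electronic energy: the same order in free energy in 100, the other order in none, too close to call in 10; this pair is one of those counted.

If a further pair of this class is in question, the gap in electronic energy carries over to free energy as it is, within 0.7 kcal/mol in eight cases of ten; against a gap's 0.4 kcal/mol, a barrier's own median move is 1.7 kcal/mol: twice as much or more; these numbers leave aside how near the harmonic treatment comes to the truth.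

This pair's own move of the gap, 0.8 kcal/mol, lies beyond the 0.7 kcal/mol that covers eight cases of ten; and the order that is called in electronic energy cannot be called in free energy.

How often such an estimate holds was counted on some computed cases of the class; for further cases it may hold less often.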